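The question is what "the barrier" of the step `C[C:1]#[N+:3][N-:7][C:4](OC(F)(F)F)=[CH2:6]>>C[C:1]1=[N:3][N:7]=[C:4](OC(F)(F)F)[CH2:6]1` means, given that one saddle point can be quoted as several correct numbers.

The one bond that has to be made is C1-C6, and as drawn no bond has to break. C1 carries the methyl group and is joined by a triple bond to N3. C6 is the methylene end of the double bond to C4, and C4 also carries the trifluoromethoxy group. The chain from C1 runs through N3, N7 and C4 to C6, so the new bond joins its two ends. The drawing changes along the chain as well. N7-C4 rises to a double bond. C4-C6 drops to a single bond. C1-N3 is triple in the reactant and double in the product. The formal charges on N3 and N7 are gone from the drawn product, a five-membered ring with two adjacent nitrogen atoms. As drawn, from left to right, this step is a 1,5-electrocyclisation of an N-vinyl nitrile imine.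

Three things are open. How high does the saddle point stand? From which structure is that height counted? How far does the number depend on the level of theory applied to the same geometries?

Barriers are counted from the reactant at its lowest located minimum; unless something else is named they are given in electronic energy, in the gas phase, at ωB97M-V/def2-TZVP//B3LYP-D3(BJ)/def2-SVP. For this step the calculation arrives at a barrier of 15.0 kcal/mol in electronic energy above the reactant at its lowest located minimum at ωB97M-V/def2-TZVP//B3LYP-D3(BJ)/def2-SVP in the gas phase.

The count needs a zero. This step starts from one molecule, so no pair of partners enters the choice. The minimum at the reactant end of the path is a starting point of its own. Counted from there, the step has a barrier of 15.3 kcal/mol in electronic energy above the minimum at the reactant end of the path at ωB97M-V/def2-TZVP//B3LYP-D3(BJ)/def2-SVP in the gas phase.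

Next comes the level of theory, with the structures held fixed. The barrier in electronic energy above the reactant at its lowest located minimum in the gas phase, always with the saddle point and the minima on both sides as optimised at B3LYP-D3(BJ)/def2-SVP, comes to 18.3 kcal/mol at B3LYP-D3(BJ)/def2-SVP, 18.0 kcal/mol at M06-2X/6-31G(d), 16.2 kcal/mol at PBE0-D3(BJ)/def2-TZVP, 18.1 kcal/mol at ωB97X-D/def2-SVP and 15.0 kcal/mol at ωB97M-V/def2-TZVP.

How far does each level move the count from the geometry's own level? Set against B3LYP-D3(BJ)/def2-SVP, M06-2X/6-31G(d)//B3LYP-D3(BJ)/def2-SVP moves the barrier, counted from the reactant at its lowest located minimum, by 0.3 kcal/mol, which counts as about the same, both in electronic energy in the gas phase. The comparison goes on with the same reference: set against B3LYP-D3(BJ)/def2-SVP, PBE0-D3(BJ)/def2-TZVP//B3LYP-D3(BJ)/def2-SVP lowers the barrier, counted from the reactant at its lowest located minimum, by 2.1 kcal/mol, both in electronic energy in the gas phase. The last comparison takes the same form: set against B3LYP-D3(BJ)/def2-SVP, ωB97X-D/def2-SVP//B3LYP-D3(BJ)/def2-SVP moves the barrier, counted from the reactant at its lowest located minimum, by 0.2 kcal/mol, which counts as about the same, both in electronic energy in the gas phase.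

Where does the step lead? The path ends at the ring. The step has a -48.9 kcal/mol reaction energy in electronic energy between the minima at the two ends of the path at ωB97M-V/def2-TZVP//B3LYP-D3(BJ)/def2-SVP in the gas phase. The step also has a -38.6 kcal/mol reaction energy in electronic energy between the minima at the two ends of the path at B3LYP-D3(BJ)/def2-SVP in the gas phase.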